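`COC(=O)C[N:1]=[N+:5]=[N-:6].C1COC([C:8]#[CH:7])O1`

I start with what hangs on the atoms that have to react. On the azide, N1 carries a methylene group, and that methylene is tied to a methyl ester. N5 is the middle nitrogen of the azide. N6 is the terminal nitrogen and carries no other group. On the alkyne, C7 is the terminal carbon and carries a hydrogen. C8 is the other alkyne carbon and carries the acetal carbon of a dioxolane. That ring has five atoms, two of them oxygen, and it is drawn unchanged on both sides of the arrow. The ester is drawn unchanged as well. The whole change, as drawn, is `COC(=O)C[N:1]=[N+:5]=[N-:6].C1COC([C:8]#[CH:7])O1>>COC(=O)C[n:1]1[n:5][n:6][cH:7][c:8]1C1OCCO1`.

The step drawn here, read from left to right, is a 1,3-dipolar cycloaddition of an azide to an alkyne.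

Two bonds form, N1-C8 and N6-C7. The substituted alkyne carbon goes to the substituted azide nitrogen, so in the drawn product the methylene arm and the dioxolane are joined to neighbouring ring atoms, C7 keeps its hydrogen, and N5 stays bonded to both N1 and N6. The new ring has five atoms: three nitrogens and two carbons.

That much comes from the drawing. Several things remain open, and I take them in turn along the path from the two partners to the new ring. For the numbers, the level is B3LYP-D3(BJ)/def2-SVP in the gas phase, the energies are given in electronic energy and a barrier is counted from the complex of the two partners, unless something else is named. Throughout, charges are IAO charges and bond orders are Wiberg bond orders in the IAO basis. The path has a single stage.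

Where on the path does the transition state lie? The transition state is reached at 30% of the stretch of the path in which the bonds change. The bonds to watch are N1-C8 and N6-C7: 30% into the stretch of the path in which the bonds change, the electronic energy at B3LYP-D3(BJ)/def2-SVP in the gas phase stands at 16.6 kcal/mol above the complex of the two partners; N1-C8 is 2.20 Å long (bond order 0.26), N6-C7 is 2.16 Å long (0.31).

How high is the barrier? The calculation has a barrier that comes to 16.6 kcal/mol in electronic energy above the complex of the two partners at B3LYP-D3(BJ)/def2-SVP in the gas phase. Right beside it stands a barrier that comes to 20.5 kcal/mol in electronic energy above the complex of the two partners at ωB97M-V/def2-TZVP//B3LYP-D3(BJ)/def2-SVP in the gas phase.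

How far have the two forming bonds come at the transition state? The two forming bonds have made 22% of their change in bond order at the transition state, on average: by that measure (under 40% early, over 60% late) it is early; where it lies on the way, in per cent of the stretch, is another measure.

Then look again at N1-C8 and N6-C7: 97% into the stretch of the path in which the bonds change, the electronic energy at B3LYP-D3(BJ)/def2-SVP in the gas phase stands at 55.4 kcal/mol below the complex of the two partners; N1-C8 is 1.47 Å long (bond order 1.14), N6-C7 is 1.40 Å long (1.26).

At 97% of that stretch the path is not yet at its end: the energy there lies 16.4 kcal/mol above the minimum at the product end of the path. The whole step has a -71.8 kcal/mol reaction energy in electronic energy between the minima at the two ends of the path at B3LYP-D3(BJ)/def2-SVP in the gas phase.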